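I begin at the methyl group on the piperazine ring of `C1CN(CCN1CCCNc1ncc2c(c1)n[c:6]([c:8]([cH:7]2)-[c:9]1[c:5]([Cl:3])ccc[c:2]1[Cl:4])[OH:10])C`, molecule A. The far ring nitrogen carries a propyl chain. An amine nitrogen ties that chain to a fused pair of pyridine rings. I walk across the pair to C8, and C8-C9 joins a phenyl ring. Next to the axis of molecule A, C5 bears a chlorine, C2 bears a chlorine, C6 bears a hydroxy group and C7 bears a hydrogen.

Now the other drawing, `c1nc2c(c[c:17]([c:11](-[c:14]3[c:18](ccc(Cl)[cH:16]3)[Cl:15])[cH:13]2)Cl)c(N2CCN(C(=O)c3ccc([N+](=O)[O-])o3)CC2)n1`, molecule B. I begin at the nitro group on its furan ring. A carbonyl links the furan to a piperazine ring. The far piperazine nitrogen sits on the pyrimidine half of a quinazoline. I cross to the benzene half and reach C11, and C14-C11 joins a phenyl ring. Around C14-C11 of molecule B, C17 bears a chlorine, C13 bears a hydrogen, C18 bears a chlorine and C16 bears a hydrogen. OrbMol v2 (a neural network potential) yielded both energies and geometries.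

I lay the drawings side by side. In both, a fused ring pair meets a phenyl ring, and the fused side keeps a hydrogen on one flank. Each shows a biaryl-type turn through the plane. The phenyl flanks part ways: molecule A has chlorine on both, and molecule B has chlorine on one alone. These molecules differ in more than the groups beside the axis.

I take molecule A first and picture the phenyl ring swinging past the fused rings, flank by flank. Which atoms pair up? At the saddle point C6 of molecule A faces C2 and C7 faces C5. How far does the turn run? The angle between the two ring planes of molecule A moves from about 75° through 8° at the saddle to about 75°. The torsion angle C6-C8-C9-C5 of molecule A is 178° in the transition structure. At the saddle point, where C6 of molecule A meets C2, O10···Cl4 is down to 2.68 Å. Where C7 of molecule A passes C5, H7···Cl3 closes to 2.28 Å at the saddle. C8-C9 of molecule A moves from 1.48 Å through 1.50 Å at the saddle to 1.48 Å, and the angle C7-C8-C9 of molecule A moves from 123° through 119° at the transition state to 123°. Barriers count from the starting form, as gas-phase electronic energy. I write down a barrier of 33.1 kcal/mol for molecule A. Each barrier comes from one starting conformer only. End minus start of molecule A comes to 0.0 kcal/mol, and the two count as level.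

I turn to the second drawing. In the flat form of molecule B C18 lines up with C13, and C16 with C17. In the first minimum the twist about C14-C11 of molecule B is about 75°, at the saddle point 2°, in the second minimum about 80°. At the saddle point, where C18 of molecule B meets C13, Cl15···H13 is down to 2.19 Å. My notes now hold a climb of 18.9 kcal/mol to the saddle point for molecule B. The end minus the start of molecule B comes to 0.1 kcal/mol, and the two count as level. One transition state was computed for each molecule, and others may exist. I add a word on the method. The potential approximates ωB97M-V with def2-TZVPD. Which molecule pays for its turn at the saddle? The barrier of molecule A is 14.2 kcal/mol higher than that of molecule B.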